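Both reactions start from `[CH2:8]=[O+:3][O-:4]`, a three-atom chain with C8 at one end, O4 at the other and O3 between them. As drawn, O3 bears the formal positive charge and O4 the formal negative charge. One alkene is `[CH2:1]=[CH:9]c1ccc(C#N)cc1`, the other `[CH2:1]=[CH:9]C(=O)N(C)C`. Each double bond runs between C1, an unsubstituted methylene end, and C9, the carbon that carries the group. The two reactions are `[CH2:8]=[O+:3][O-:4].N#Cc1ccc([CH:9]=[CH2:1])cc1>>N#Cc1ccc([C@H:9]2[O:4][O:3][CH2:8][CH2:1]2)cc1` and `[CH2:8]=[O+:3][O-:4].CN(C)C(=O)[CH:9]=[CH2:1]>>CN(C)C(=O)[C@H:9]1[O:4][O:3][CH2:8][CH2:1]1`. Each product is a five-membered ring of two oxygens and three carbons. C8-C1 forms, O4-C9 forms, and C1-C9 and C8-O3 each drop to a single bond. The one change between the reactions is the group on C9: 4-cyanophenyl in one member, dimethylcarbamoyl in the other. It stands directly on an atom that gains a bond.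

The forecaster reasoned that a strong acceptor in conjugation would lower the empty orbital of the alkene and polarize the double bond toward C1. The forecaster judged the dimethylcarbamoyl group a weak acceptor, with the nitrogen lone pair pushing back into the carbonyl. That double bond should be less polarized and less activated. The forecaster expected the 4-cyanophenyl member to have the lower barrier, and it guessed a definite gap between the two.

Barriers are counted from the separated molecules; unless something else is named they are given in electronic energy, in the gas phase, at ωB97M-V/def2-TZVP//B3LYP-D3(BJ)/def2-SVP. The blind forecast that the 4-cyanophenyl member would have the lower barrier does not hold: the barrier in electronic energy above the separated molecules at ωB97M-V/def2-TZVP//B3LYP-D3(BJ)/def2-SVP in the gas phase for the 4-cyanophenyl member, -4.0 kcal/mol, is higher than that for the dimethylcarbamoyl member, -7.4 kcal/mol. Turning to the size of the separation, the blind forecast of 2.0 kcal/mol for the gap by which the 4-cyanophenyl member would lie below the other, both barriers taken in electronic energy above the separated molecules at ωB97M-V/def2-TZVP//B3LYP-D3(BJ)/def2-SVP in the gas phase, came out 5.4 kcal/mol too large. In the calculation, the barrier in electronic energy above the separated molecules at ωB97M-V/def2-TZVP//B3LYP-D3(BJ)/def2-SVP in the gas phase of the dimethylcarbamoyl member lies 3.4 kcal/mol below that of the 4-cyanophenyl member.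

Now the two transition states. Bond orders are Wiberg bond orders in the IAO basis and charges are IAO charges, at B3LYP-D3(BJ)/def2-SVP. The transition state is early in both members. Starting with the two forming bonds, the two members are about the same in the share of its change in bond order that C8-C1 has made, the share of its change in bond order that O4-C9 has made, the charge on C8 and the charge on O4, all at the transition state. The remaining comparison concerns the two carbons of the former double bond. C9 carries the varied group and gains the bond to O4. On that atom, the charge on C9 at the transition state of the dimethylcarbamoyl member, -0.13 e, is more negative than that at the transition state of the 4-cyanophenyl member, -0.08 e. At the methylene end, the charge on C1 at the transition state of the dimethylcarbamoyl member, -0.28 e, is more positive than that at the transition state of the 4-cyanophenyl member, -0.31 e. For the whole step, from the separate molecules to the closed ring, the reaction energy in electronic energy between the separate, relaxed molecules of the two sides at ωB97M-V/def2-TZVP//B3LYP-D3(BJ)/def2-SVP in the gas phase for the dimethylcarbamoyl member, -72.0 kcal/mol, is lower than that for the 4-cyanophenyl member, -70.4 kcal/mol.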